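Which bonds have to be made and broken in `C[N:3]=[N+:9]=[N-:6].C[C:1](C)=[CH2:5]>>C[N:3]1[N:9]=[N:6][C:1](C)(C)[CH2:5]1`, and what should I allow for when I quote the barrier of this step?

The step drawn here, read from left to right, is a 1,3-dipolar cycloaddition of an azide to an alkene.

Take the bonds in turn, beginning with the two that have to be made: N3-C5 and N6-C1. Each is a new bond between the two molecules, and each joins an end nitrogen of the azide to a carbon of the alkene. As for breaking, every pair of atoms bonded on the left is still bonded on the right, so what gives way is bond order. C5-C1, the double bond of the alkene, drops to a single bond. N3-N9, drawn double in the azide, drops to a single bond as well.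

Now look at what sits at the reacting atoms. The azide `C[N:3]=[N+:9]=[N-:6]` is a chain of three nitrogens. N3 at one end carries the methyl group, N9 in the middle bears a formal positive charge, and N6 at the other end bears a formal negative charge and carries no substituent. The alkene `[CH2:5]=[C:1](C)C` has two different ends: C5 is a methylene end with two hydrogens, and C1 carries two methyl groups and no hydrogen. So the nitrogen with the methyl group bonds to the methylene end, and the bare nitrogen bonds to the carbon with the two methyl groups. At the saddle point the reacting atoms N3, N9, N6, C1 and C5 form a ring of five atoms.

In the product `C[N:3]1[CH2:5][C:1](C)(C)[N:6]=[N:9]1` a five-membered ring of three nitrogens and two carbons is new, the formal charges on N9 and N6 are gone, and C1 is a ring carbon that bears both its methyl groups.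

Geometries from B3LYP-D3(BJ)/def2-SVP; on them electronic energies in the gas phase, barriers from the separated molecules. At M06-2X/def2-TZVP this step's barrier is 24.1 kcal/mol, at ωB97M-V/def2-TZVP 21.9 kcal/mol: a move by -2.2 kcal/mol. The class's own record, 443 steps computed alike: a median move of -2.4 kcal/mol, eight of ten from -2.7 kcal/mol to -1.9 kcal/mol: this step lies inside that span. In eight of ten or more of these steps the class's median, added to the barrier at M06-2X/def2-TZVP, gave the barrier at ωB97M-V/def2-TZVP to within 0.5 kcal/mol: on a next step of the class computed alike allow for that much. This step's own sum, 21.7 kcal/mol, misses its barrier at ωB97M-V/def2-TZVP by 0.2 kcal/mol: within the allowance.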